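Straight off the drawing of `Cl[C:1]1=[CH:5][CH2:6][N:2]=[N:4][C@@H:7]1c1ccccc1>>Cl/[C:1]([CH:5]=[CH2:6])=[CH:7]\c1ccccc1.[N:2]#[N:4]`: a chlorine atom sits on C1, and a phenyl group sits on C7, which also carries one hydrogen and is drawn as a stereocentre. C6 is a plain methylene, with two hydrogens and no other group. C5 carries one hydrogen. Of the two carbons that hold nitrogen, then, C7 is the substituted one and C6 the bare one. The chlorine is a neighbour of C7, on the adjacent ring carbon C1, while the neighbour of C6 is C5, with only its hydrogen. The ring has six atoms, and going round it gives C1, C5, C6, N2, N4, C7, with double bonds drawn at C1-C5 and N4-N2. Note to self: the labels do not run in ring order, so keep the map straight. N2 is the nitrogen bonded to C6, and N4 is the nitrogen bonded to C7.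

The step drawn here, read from left to right, is a retro-Diels-Alder loss of dinitrogen from a 3,6-dihydropyridazine to a diene.

Now the account, bond by bond. Two bonds break, C6-N2 and C7-N4, and these are the only two links between the ring carbons and the nitrogens. No bond forms. Once both are gone, N2 and N4 leave as dinitrogen, and N4-N2 rises to a triple bond. The four carbons stay joined as an open chain, in the order C6, C5, C1, C7. Within that chain C6-C5 rises to a double bond, C1-C7 rises to a double bond, and C5-C1 drops to a single bond. The double bond of the ring has thus moved apart into two double bonds, one on each side of C5-C1. No hydrogen moves, and the two nitrogens are the only atoms that leave the carbon skeleton. The bonds to the chlorine and to the phenyl group stay as drawn. In the diene, the chlorine therefore stands on C1, an inner carbon, and the phenyl group stands on C7, a terminal carbon. The other terminal carbon, C6, is the unsubstituted methylene end, and C5 is the inner carbon with one hydrogen.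

A bond's progress is the share made of its change in Wiberg bond order from end to end of the path; the energies, electronic, in the gas phase, at B3LYP-D3(BJ)/def2-SVP, count from the minimum at the reactant end of the path.

The barrier comes to 7.1 kcal/mol, the reaction energy to -37.1 kcal/mol.

The saddle point has C6-N2 at 1.70 Å (bond order 0.69) and C7-N4 at 1.92 Å (bond order 0.53).

The 274 steps of its class, computed alike, have a median of 38% for how far the two breaking bonds have come at the saddle point, and eight of ten lie between 35% and 41%; here it is 35% on the mean: this step lies at the lower edge of that span, within a point of its end.

Up to a reaction energy of -31.5 kcal/mol, their median, these steps make up the more downhill half, with saddle points at a median of 38%; the other half at 39%: within a point of each other: in this class the two halves do not part; this step is of the more downhill half.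

Its class beside two others computed alike, in the order of their median reaction energies; each gives that median and the median of how far the bonds have come at the saddle points: this step's class, 274 steps: -31.5 kcal/mol, 38%; a Claisen-type [3,3]-sigmatropic rearrangement of an allyl vinyl or allyl aryl ether, sulfide or amine, 2,117 steps: -16.3 kcal/mol, 44%; a Cope rearrangement, 509 steps: -2.0 kcal/mol, 49%.

Eight of ten or more of the steps of this step's class keep within 3 points of its median; allow for as much on a next step of the class.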